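In `N[CH:9]([OH:7])[CH2:1]C[CH:4]=[O:3]>>N[CH:9]=[O:7].C1[CH:4]([OH:3])[CH2:1]1`, the bonds to be made are C1-C4 and O3-H7, and the bonds to be broken are C9-C1 and O7-H7. A carbon-carbon bond forms, a hydrogen-oxygen bond forms, a carbon-carbon bond breaks, a hydrogen-oxygen bond breaks, a carbon-oxygen single bond becomes a double bond and a carbon-oxygen double bond becomes a single bond: this pattern the step shares with the other members of its class, steps that start from one molecule, all from two public data sets, all recomputed alike. For the class it counts which bonds change and which of them share an atom, nothing else in the molecule; no member has more than 10 non-hydrogen atoms. The reactant `N[CH:9]([OH:7])[CH2:1]C[CH:4]=[O:3]` is an open chain of four carbons with an aldehyde at one end. C4 is the aldehyde carbon: it carries a hydrogen and the doubly bonded O3. At the other end, C9 carries an amino group, a hydrogen and the hydroxyl group made of O7 and H7. C1 is a methylene group joined to C9, and a second methylene group, unlabelled, links C1 to C4. One molecule gives two. C9-C1 is the bond that divides the chain, and it separates C9 with its substituents from the other three carbons. H7 is transferred from O7 to O3. C9-O7 rises to a double bond, and C4-O3 drops to a single bond. At the saddle point the reacting atoms form a ring of six atoms. The products are `N[CH:9]=[O:7]`, formamide, in which C9 bears the amino group, a hydrogen and the doubly bonded O7, and `[OH:3][CH:4]1C[CH2:1]1`, cyclopropanol. Its three-membered ring is new: C1-C4 closes it, with the unlabelled methylene group as third member, and C4 bears a hydrogen and the hydroxyl group of O3 and the former H7. The geometries come from B3LYP-D3(BJ)/def2-SVP; the barriers, electronic energies in the gas phase, count from the minimum at the reactant end of the path. Between M06-2X/def2-TZVP and ωB97M-V/def2-TZVP this step's barrier moves by +2.3 kcal/mol: from 49.8 kcal/mol to 52.1 kcal/mol. The 178 steps of its class computed alike show +0.4 kcal/mol in the median for that change, eight of ten between -0.5 kcal/mol and +2.2 kcal/mol: this step lies over the upper end of that span. In the median the class hardly moves, by +0.4 kcal/mol: what matters is the allowance; for a next step of this class computed alike, add the class's median to its barrier at M06-2X/def2-TZVP and allow 1.8 kcal/mol either way for the barrier at ωB97M-V/def2-TZVP: in the class itself that held for eight of ten or more of the steps. With nothing added this step's barriers at M06-2X/def2-TZVP and at ωB97M-V/def2-TZVP lie 2.3 kcal/mol apart; adding the median gives 50.2 kcal/mol and leaves 1.9 kcal/mol: outside the allowance. The 178 steps counted include this step.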